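What happens in `C[c:2]1[n:7][n:8][cH:11][n:9][n:6]1.CN(C)[CH:4]=[CH2:10]>>CN(C)[C@H:4]1[C@:2]2(C)[N:7]=[N:8][C@@H:11]([N:9]=[N:6]2)[CH2:10]1`, and how high is its barrier?

Start with what the drawing shows. One partner, `C[c:2]1[n:7][n:8][cH:11][n:9][n:6]1`, is a six-membered ring of four nitrogens and two carbons. C2 bears a methyl group and C11 bears a hydrogen. Each of these carbons stands between two ring nitrogens: C2 between N6 and N7, C11 between N8 and N9. The nitrogens are bonded in pairs, N6 to N9 and N7 to N8, so walking round the ring you pass a carbon, two nitrogens, a carbon, two nitrogens.

The other partner, `[CH2:10]=[CH:4]N(C)C`, is an alkene of two carbons. C4 carries a dimethylamino group and a hydrogen, and C10 is a methylene end.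

Now compare the product, `CN(C)[C@@H:4]1[CH2:10][C@H:11]2[N:8]=[N:7][C@:2]1(C)[N:6]=[N:9]2`. C2 is joined to C4, and C11 is joined to C10. So the carbon with the methyl group meets the carbon with the dimethylamino group, and the ring carbon with the hydrogen meets the methylene end. Two bonds form: C2-C4 and C11-C10.

Next read the bonds inside each partner. N6-N9 rises to a double bond, and N7-N8 rises to a double bond. C2-N6, C2-N7, N9-C11 and N8-C11 drop to single bonds. C4-C10 drops to a single bond.

Every atom of both partners stays in the product, so the step is an addition across C2 and C11. These two carbons are now the bridgeheads of a bicyclic framework, linked by three bridges: one through N7 and N8, one through N6 and N9, one through C4 and C10. Any two of the bridges make a six-membered ring. The methyl group stays on C2, the dimethylamino group stays on C4, and the nitrogen of that group carries no label.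

How high, then, is the barrier to all these changes?

Each number in a solvent rests on single points at the gas-phase geometries, in electronic energy at B3LYP-D3(BJ)/def2-SVP, and is set against the gas phase; the barrier is counted from the complex of the two partners; up to 0.5 kcal/mol counts as about the same. The calculation gives a barrier of 12.4 kcal/mol in the gas phase. For acetonitrile, the conductor-like model lowers the barrier by 6.0 kcal/mol; SMD lowers it by 5.4 kcal/mol. For toluene, the conductor-like model lowers the barrier by 3.0 kcal/mol; SMD lowers it by 1.5 kcal/mol. In the conductor-like model the barrier comes out 3.0 kcal/mol lower in acetonitrile than in toluene. Charges are IAO charges. The labelled atoms, as drawn, are C2, C11, N6, N7, N8 and N9 of the ring and C4 and C10 of the alkene; at them C2-C4 and C11-C10 form, N6-N9 and N7-N8 rise to double bonds, and C2-N6, C2-N7, N9-C11, N8-C11 and C4-C10 drop to single bonds. The labelled atoms bear about as much charge, whatever its sign, at the transition state as at the reactant end of the path: within 0.10 e. Of every 100 of the 8,461 steps computed alike whose labelled atoms bear about as much charge, signs aside, at the transition state, within 0.10 e, acetonitrile in the conductor-like model lowers the barrier in 54, leaves it about the same in 33 and raises it in 13: this step is one of the 54 with the lower barrier; in SMD acetonitrile lowers this step's barrier.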